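Look at this step: `C=C/[CH:2]=[C:9](c1ccccc1F)\[CH:5]=[CH:6]/[CH3:8]>>C=C[CH2:2]/[C:9](c1ccccc1F)=[CH:5]\[CH:6]=[CH2:8]`. Which groups sit at the reacting atoms? C8 is a methyl group on C6, and H8 is one of its hydrogens. C9 carries a phenyl ring with a fluorine beside the point of attachment, and a vinyl group sits on C2. Now compare the two sides, and you find the former H8 on C2 in the product. What has to change? H8-C2 forms and H8-C8 breaks. C8-C6 rises to a double bond, and C5-C9 rises to a double bond. C6-C5 drops to a single bond, and C9-C2 drops to a single bond.

As drawn, from left to right, this step is a [1,5]-sigmatropic hydrogen shift.

What should the barrier depend on? The forecaster reasoned that the main cost lies in stretching a strong methyl carbon-hydrogen bond while the new bond to C2 is only partly made. It reasoned that folding the chain into a compact cycle should add to that cost. The aryl group on C9 was expected to do little for the shifting hydrogen. The forecaster expected only a small lowering from extra conjugation. And the far end of the step? The forecaster pictured the reactant as a conjugated triene joined to the aryl ring. It reasoned that the product would lose one conjugative link and some alkene substitution, and that the product should therefore be somewhat less stable.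

So how high is the barrier, and what do you mean by that word? Unless something else is named, an energy here is an electronic energy at ωB97M-V/def2-TZVP on geometries from B3LYP-D3(BJ)/def2-SVP in the gas phase, and a barrier is counted from the reactant at its lowest located minimum. The calculation gives a barrier of 40.7 kcal/mol in electronic energy above the reactant at its lowest located minimum at ωB97M-V/def2-TZVP//B3LYP-D3(BJ)/def2-SVP in the gas phase. The blind forecast of 34.0 kcal/mol for the barrier in electronic energy above the reactant at its lowest located minimum at ωB97M-V/def2-TZVP//B3LYP-D3(BJ)/def2-SVP in the gas phase lies 6.7 kcal/mol under the calculated value.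

Now change the kind of energy, one term at a time. Zero-point energy comes first, and you get a barrier of 37.8 kcal/mol in electronic energy with zero-point energy above the reactant at its lowest located minimum at ωB97M-V/def2-TZVP//B3LYP-D3(BJ)/def2-SVP in the gas phase.

The enthalpy of activation is the difference in heat content between the saddle point and the reactant: electronic energy plus zero-point and thermal energy, with no entropy term.

Here that quantity appears as a barrier of 37.0 kcal/mol in enthalpy above the reactant at its lowest located minimum at ωB97M-V/def2-TZVP//B3LYP-D3(BJ)/def2-SVP in the gas phase. Free energy is next, with a barrier of 38.8 kcal/mol in free energy (harmonic, 1 atm) above the reactant at its lowest located minimum at ωB97M-V/def2-TZVP//B3LYP-D3(BJ)/def2-SVP in the gas phase. Treat the low modes another way and change the standard state, and you arrive at a barrier of 38.7 kcal/mol in free energy (low modes after Grimme, 1 M) above the reactant at its lowest located minimum at ωB97M-V/def2-TZVP//B3LYP-D3(BJ)/def2-SVP in the gas phase.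

What if you keep the geometries and change the method? The barrier in electronic energy above the reactant at its lowest located minimum in the gas phase, always with the saddle point and the minima on both sides as optimised at B3LYP-D3(BJ)/def2-SVP, comes to 37.7 kcal/mol at B3LYP-D3(BJ)/def2-SVP, 40.3 kcal/mol at M06-2X/6-311+G(d,p), 40.3 kcal/mol at ωB97X-D/6-311+G(d,p), 40.7 kcal/mol at ωB97X-D/def2-TZVP and 40.7 kcal/mol at ωB97M-V/def2-TZVP. Seen from the geometry's own level, going from B3LYP-D3(BJ)/def2-SVP to M06-2X/6-311+G(d,p)//B3LYP-D3(BJ)/def2-SVP, in electronic energy in the gas phase, raises the barrier, counted from the reactant at its lowest located minimum, by 2.7 kcal/mol. Likewise, going from B3LYP-D3(BJ)/def2-SVP to ωB97X-D/def2-TZVP//B3LYP-D3(BJ)/def2-SVP, in electronic energy in the gas phase, raises the barrier, counted from the reactant at its lowest located minimum, by 3.0 kcal/mol.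

And a surrounding medium? Going from the gas phase to the SMD (solvation model based on density) continuum model of acetonitrile at B3LYP-D3(BJ)/def2-SVP, in electronic energy, moves the barrier, counted from the reactant at its lowest located minimum, by 0.9 kcal/mol, which counts as about the same. Going from the gas phase to the SMD (solvation model based on density) continuum model of toluene at B3LYP-D3(BJ)/def2-SVP, in electronic energy, moves the barrier, counted from the reactant at its lowest located minimum, by 0.4 kcal/mol, which counts as about the same.

Where does the step lead? The step has a 1.4 kcal/mol reaction energy in electronic energy between the minima at the two ends of the path at ωB97M-V/def2-TZVP//B3LYP-D3(BJ)/def2-SVP in the gas phase. The two sides show a 2.9 kcal/mol reaction energy in electronic energy between the separate, relaxed molecules of the two sides at ωB97M-V/def2-TZVP//B3LYP-D3(BJ)/def2-SVP in the gas phase. The blind forecast of 5.0 kcal/mol for the reaction energy in electronic energy between the separate, relaxed molecules of the two sides at ωB97M-V/def2-TZVP//B3LYP-D3(BJ)/def2-SVP in the gas phase lies 2.1 kcal/mol over the calculated value.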